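On seeing `C1CC[S:3]CC1.C1CC1[CH2:6][Cl:1]>>C1CC[S+:3]([CH2:6]C2CC2)CC1.[Cl-:1]`, the forecaster thought of C6 at once: the sulfur should attack that methylene carbon from the side opposite the chlorine. As drawn, from left to right, this step is a bimolecular alkylation of a sulfide by an alkyl halide to a sulfonium salt. Partner A is `C1CC[S:3]CC1`, which bears S3, and partner B is `[Cl:1][CH2:6]C1CC1`, which bears Cl1 and C6.

Look at what you have on the board. Partner A is a six-membered ring with one sulfur in it. Partner B has a three-membered ring. That ring is joined to C6, and C6 carries Cl1. S3 is neutral as drawn, and on the right it bears a positive charge, with Cl1 gone as chloride. So S3-C6 forms and C6-Cl1 breaks.

What would you make of that with nothing but the drawing? Begin with the height of the barrier. The forecaster reasoned that the three-membered ring would be small and would leave the approach to C6 open. It also expected the bent bonds of that ring to donate into a C6 with partial positive character. That should bring the barrier somewhat below that of a plain unbranched primary chloride. The forecaster argued that a polar continuum should stabilise the ion pair. It expected the cost of bringing two molecules together to add to the free energy barrier.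

Where should the saddle point lie? The forecaster judged the sulfur a soft, neutral partner, and it expected a step that is not strongly driven. It concluded that the transition state would be central.

And the two bonds at that point? The forecaster pictured C6-Cl1 stretched past its normal length, and it thought S3-C6 would still be long beside an ordinary carbon-sulfur single bond.

Now open the calculation and take one thing at a time. What kind of path do you get? The path runs in one stage.

Start with the bond that has to break, where the calculation has a C6-Cl1 distance of 1.85 Å at the reactant end of the path. The saddle point then has a C6-Cl1 distance of 2.51 Å at the transition state. The forecast of 2.40 Å for C6-Cl1 came out 0.11 Å too short, which counts as a hit.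

Next, the bond that has to form. The product end has an S3-C6 distance of 1.84 Å at the product end of the path, and the optimised saddle point has an S3-C6 distance of 2.65 Å at the transition state. The forecast of 2.45 Å for S3-C6 came out 0.20 Å too short.

What about the line of attack? The three reacting atoms make an angle S3-C6-Cl1 of 155° at the transition state.

How far have the bonds come at this point? Charges are IAO charges and bond orders are Wiberg bond orders in the IAO basis, at B3LYP-D3(BJ)/ma-def2-SVP (with p functions on hydrogen). The saddle point carries an S3-C6 bond order of 0.28 at the transition state and a C6-Cl1 bond order of 0.35. S3-C6 has covered 30% of the way to its product bond order, and C6-Cl1 has covered 64% of the way to its product bond order. At the transition state, C6-Cl1 is further along than S3-C6. The two forming and breaking bonds have made 47% of their change in bond order on average at the transition state, and the computed structure has a synchronicity of 0.64 at the transition state. The blind forecast that the transition state would be central holds: the saddle point is central.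

Where has the charge gone? Chlorine enters the path with -0.21 e on Cl1 at the reactant end of the path and stands at the saddle point with -0.73 e on Cl1 at the transition state. Sulfur goes from 0.00 e on S3 at the reactant end of the path to 0.17 e on S3 at the transition state. Partner A has given up 0.23 e of charge at the transition state, and partner B has taken up 0.23 e of charge at the transition state.

Turn now to the frontier orbitals of the two separate partners. The gap from the HOMO of partner A to the LUMO of partner B at B3LYP-D3(BJ)/ma-def2-SVP (with p functions on hydrogen), 6.2 eV, is smaller than the gap from the HOMO of partner B to the LUMO of partner A at B3LYP-D3(BJ)/ma-def2-SVP (with p functions on hydrogen), 8.4 eV.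

That leaves the energies, so here is the footing for them. Barriers are counted from the separated molecules; unless something else is named they are given in free energy (harmonic, 1 atm), in a conductor-like polarizable continuum model of acetonitrile, at ωB97M-V/def2-TZVP//B3LYP-D3(BJ)/ma-def2-SVP (with p functions on hydrogen); the geometries were optimised in that medium too.

What does the saddle point cost in distortion, and what comes back through interaction? The 0.0 kcal/mol of electronic energy to distort partner A, the 18.8 kcal/mol of electronic energy to distort partner B and the electronic interaction energy of -9.1 kcal/mol between them add up to the barrier of 9.7 kcal/mol in electronic energy above the separated molecules at B3LYP-D3(BJ)/ma-def2-SVP (with p functions on hydrogen) in a conductor-like polarizable continuum model of acetonitrile.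

For the two sides of the drawing, you have a reaction energy in free energy (harmonic, 1 atm) between the separate, relaxed molecules of the two sides at ωB97M-V/def2-TZVP//B3LYP-D3(BJ)/ma-def2-SVP (with p functions on hydrogen) in a conductor-like polarizable continuum model of acetonitrile that comes to 3.7 kcal/mol.

And how high is the climb in the end? The calculation gives a barrier of 30.0 kcal/mol in free energy (harmonic, 1 atm) above the separated molecules at ωB97M-V/def2-TZVP//B3LYP-D3(BJ)/ma-def2-SVP (with p functions on hydrogen) in a conductor-like polarizable continuum model of acetonitrile. The blind forecast of 24.0 kcal/mol for the barrier in free energy (harmonic, 1 atm) above the separated molecules at ωB97M-V/def2-TZVP//B3LYP-D3(BJ)/ma-def2-SVP (with p functions on hydrogen) in a conductor-like polarizable continuum model of acetonitrile came out 6.0 kcal/mol too low.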